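`N#C/[CH:7]=[CH:8]/[CH2:1][B:4](Cl)Cl>>N#C[C@H:7]([CH:8]=[CH2:1])[B:4](Cl)Cl`

`C[Si](C)(C)/[CH:7]=[CH:8]/[CH2:1][B:4](Cl)Cl>>C[Si](C)(C)[C@H:7]([CH:8]=[CH2:1])[B:4](Cl)Cl`

Taken from left to right as drawn, the one reaction is a 1,3-borotropic shift of an allylboron compound and so is the other.

Both reactions share one reacting skeleton: a chain of three carbons, C1, C8 and C7, and a boron atom, B4, carrying two chlorine atoms. On the left-hand side of each stands an allylboron compound, in which B4 is bonded to the methylene carbon C1, C8 and C7 are joined by a double bond, and C7 bears the varied group. On the right-hand side stands its isomer, in which B4 is bonded to C7, which carries one hydrogen, and C1 and C8 form a terminal vinyl group. For both members, the right-hand side has the new bond B4-C7, and B4-C1 is lost; C1-C8 rises to a double bond and C8-C7 drops to a single bond. The one group changed from one member to the other is the substituent on C7: a cyano group in the cyano member, a trimethylsilyl group in the trimethylsilyl member. On the left-hand side this group sits on C7, an atom whose bonds change, at the end of the chain opposite C1. On the right-hand side it sits on C7 again, and B4 is bonded to that same carbon.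

What is compared throughout is the electronic reaction energy in the gas phase; the four numbers rest on the structures optimised at B3LYP-D3(BJ)/def2-SVP; right-hand side less left-hand side, taken between the reactant and the product, each at its lowest located minimum: that is either member's reaction energy; lower means more negative or less positive, and a lower member is named only where the two differ by more than 1.0 kcal/mol.

The reaction energies at B3LYP/def2-SVP are 7.4 kcal/mol (the cyano member) and -1.5 kcal/mol (the trimethylsilyl member): a difference of 8.9 kcal/mol, and the trimethylsilyl member lies lower.

At B3LYP-D3(BJ)/def2-SVP the cyano member shows a reaction energy of 5.6 kcal/mol, the trimethylsilyl member one of -5.6 kcal/mol, so that the trimethylsilyl member lies 11.2 kcal/mol lower.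

The difference, the trimethylsilyl member's reaction energy less the cyano member's, is itself a reaction energy: that of a formal exchange, the trimethylsilyl member's reaction run forwards and the cyano member's run backwards.

Putting B3LYP-D3(BJ)/def2-SVP in place of B3LYP/def2-SVP shifts the cyano member's reaction energy by -1.8 kcal/mol and the trimethylsilyl member's by -4.1 kcal/mol; the difference between the two changes by 2.3 kcal/mol, from -8.9 kcal/mol to -11.2 kcal/mol.

From 90 reactions of this class 89 pairs were formed and counted: a reaction energy shifts by 2.2 kcal/mol in the median, a difference by 1.5 kcal/mol (sizes only); eight in ten differences change by 2.3 kcal/mol at most; ranking is possible at B3LYP/def2-SVP for 69 pairs: at B3LYP-D3(BJ)/def2-SVP the ranking comes out the same in 67, opposite in none, too close to call in 2; this pair is part of that count.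

If a further pair from the class is to be judged, carry the difference at B3LYP/def2-SVP over unchanged; eight times out of ten the difference at B3LYP-D3(BJ)/def2-SVP lies within 2.3 kcal/mol of that; of the 69 ranked pairs the ranking survives in 67; one reaction energy alone shifts by 2.2 kcal/mol in the median, more than the 1.5 kcal/mol of a difference but short of double; agreement between the two settings is counted; the accuracy of either level is a separate matter.

Carried over unchanged, this pair's difference would be off by 2.3 kcal/mol, within the 2.3 kcal/mol allowed; the ranking is the same both times: the trimethylsilyl member lies lower at B3LYP/def2-SVP and at B3LYP-D3(BJ)/def2-SVP.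

How often such an estimate holds was counted on some computed cases of the class; for further cases it may hold less often.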